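`C[C@:2]1(c2cccnc2)[CH:9]=[CH:4][C:1]1=O`

C1-C2 is the one bond that has to break in `C[C@:2]1(c2cccnc2)[CH:9]=[CH:4][C:1]1=O>>C/[C:2](c1cccnc1)=[CH:9]/[CH:4]=[C:1]=O`, and the other changes are drawn as changes of bond order. The step drawn here, read from left to right, is an electrocyclic ring opening of a cyclobutenone to a vinylketene. The reactant `C[C@:2]1(c2cccnc2)[CH:9]=[CH:4][C:1]1=O` is a four-membered ring of C1, C2, C9 and C4, with a double bond between C9 and C4. C1 is the ring's carbonyl carbon. C2 is a stereocentre that carries a methyl group and a pyridine ring, with one ring carbon between the point of attachment and the pyridine nitrogen. C4 and C9 each bear one hydrogen. Breaking C1-C2 opens the ring to the chain `C/[C:2](=[CH:9]/[CH:4]=[C:1]=O)c1cccnc1`. C4-C9 drops to a single bond, while C9-C2 and C1-C4 each rise to a double bond. C1 now bears double bonds to C4 and to oxygen, and C2 is a trigonal alkene carbon. Across C9-C2, as drawn, the methyl group stands trans to C4. Gas phase, electronic energies, barriers from the minimum at the reactant end of the path; the geometries come from B3LYP-D3(BJ)/def2-SVP. The barrier of this step: 24.2 kcal/mol at B3LYP-D3(BJ)/def2-SVP; 22.7 kcal/mol at B3LYP-D3(BJ)/def2-TZVP; the move, -1.5 kcal/mol. That move has a median of -1.4 kcal/mol in its class (96 steps computed alike) and runs from -1.9 kcal/mol to -1.1 kcal/mol in eight of ten: this step lies inside that span. For a next step of this class computed alike, add the class's median to its barrier at B3LYP-D3(BJ)/def2-SVP and allow 0.5 kcal/mol either way for the barrier at B3LYP-D3(BJ)/def2-TZVP: the sum lay that near in eight of ten or more of the steps counted. Left as it stands, this step's 24.2 kcal/mol at B3LYP-D3(BJ)/def2-SVP lies 1.5 kcal/mol from its barrier at B3LYP-D3(BJ)/def2-TZVP; adding the median gives 22.8 kcal/mol and leaves 0.1 kcal/mol: within the allowance. This step is not among the 96 steps counted.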